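The acetoxymethyl member: `CC(=O)OC[C:2](=O)[O:8]/[C:6](C)=[CH:7]\[C:4](C(F)(F)F)=[O:1]>>CC(=O)OC[C:2](=O)[O:1]/[C:4](C(F)(F)F)=[CH:7]\[C:6](C)=[O:8]`. The 2-fluorophenyl member: `C/[C:6](=[CH:7]/[C:4](C(F)(F)F)=[O:1])[O:8][C:2](=O)c1ccccc1F>>C[C:6](/[CH:7]=[C:4](/C(F)(F)F)[O:1][C:2](=O)c1ccccc1F)=[O:8]`.

As drawn, from left to right, either reaction is a 1,5-shift of an acyl group between the two oxygens of an enol ester of a 1,3-dicarbonyl compound.

What stays the same in both: the chain of five atoms O8, C6, C7, C4, O1, with a methyl group on C6, one hydrogen on C7 and a trifluoromethyl group on C4. In each reactant, C6 and C7 are joined by a double bond and O8 is the enol oxygen, bonded to the acyl carbon C2. C2 has its own carbonyl oxygen, which takes no part in the change as drawn. At the other end, C4 and O1 form the carbonyl of a trifluoromethyl ketone.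

Note for later: the bond changes are identical in the two members. O1-C2 forms and O8-C2 breaks. Along the chain, C4-C7 rises to a double bond and C6-O8 rises to a double bond, while O1-C4 drops to a single bond and C7-C6 drops to a single bond.

The one thing changed is the group on C2. In the acetoxymethyl member, C2 is bonded to a methylene carbon, and that carbon carries the acetate oxygen. In the 2-fluorophenyl member, C2 is bonded to a benzene ring, with fluorine on the ring carbon next to the point of attachment. So the varied group sits directly on an atom that gains one bond and loses one.

Each product is again an enol ester, now with the acyl group on O1, and C6 has become the carbonyl carbon of a methyl ketone.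

The geometries come from B3LYP-D3(BJ)/def2-SVP for both levels; for either member a barrier is the height above the reactant at its lowest located minimum; electronic energy and the gas phase hold for every barrier here; a gap is called only where it is larger than 1.0 kcal/mol.

At B3LYP/def2-SVP one finds a barrier of 15.7 kcal/mol for the acetoxymethyl member and of 14.3 kcal/mol for the 2-fluorophenyl member; the gap is 1.4 kcal/mol, and the lower barrier is the 2-fluorophenyl member's.

At B3LYP-D3(BJ)/def2-SVP the barrier is 14.0 kcal/mol for the acetoxymethyl member and 13.8 kcal/mol for the 2-fluorophenyl member; at 0.2 kcal/mol apart the two are too close to call.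

The change from B3LYP/def2-SVP to B3LYP-D3(BJ)/def2-SVP moves the acetoxymethyl member's barrier by -1.7 kcal/mol and the 2-fluorophenyl member's by -0.5 kcal/mol; the 2-fluorophenyl member's barrier less the acetoxymethyl member's makes a gap of -1.4 kcal/mol before the change and of -0.2 kcal/mol after, a move of 1.2 kcal/mol.

Across 311 counted pairs of 235 reactions in this class, a barrier's move has a median size of 0.6 kcal/mol, a gap's move one of 0.2 kcal/mol, and eight of ten gaps move by no more than 1.0 kcal/mol; counted over the 179 pairs whose gap is called at B3LYP/def2-SVP: the same order at B3LYP-D3(BJ)/def2-SVP in 159, the other order in none, too close to call in 20; the count holds this pair too.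

When a further pair of the class is taken up, what the gap is at B3LYP/def2-SVP serves as the estimate at B3LYP-D3(BJ)/def2-SVP, and 1.0 kcal/mol is what eight of ten keep within; a single barrier is another matter: its median move, 0.6 kcal/mol, is at least twice the gap's, 0.2 kcal/mol; the 1.0 kcal/mol comes from the spread of the gaps' moves and holds nothing of the error of either level.

Worked on this pair: a move of 1.2 kcal/mol, beyond the 1.0 kcal/mol that eight of ten keep; and the order that is called at B3LYP/def2-SVP cannot be called at B3LYP-D3(BJ)/def2-SVP.

How often such an estimate holds was counted on some computed cases of the class; for further cases it may hold less often.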